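`CN(C)C(=O)[CH-:7][S@+:1](C)[CH2:8][CH:2]=[CH2:4]>>CN(C)C(=O)[C@H:7]([CH2:4][CH:2]=[CH2:8])[S:1]C`

`C[S@+:1]([CH2:8][CH:2]=[CH2:4])[CH-:7]c1ccc([N+](=O)[O-])cc1>>C[S:1][C@H:7](c1ccc([N+](=O)[O-])cc1)[CH2:4][CH:2]=[CH2:8]`

The two reactions shown share their class: either one, taken from left to right as drawn, is a [2,3]-sigmatropic rearrangement of an allylic sulfonium or ammonium ylide.

The single change between the two structures: C7 carries a dimethylcarbamoyl group in the dimethylcarbamoyl member and a 4-nitrophenyl group in the 4-nitrophenyl member. Everything from here on goes for both unless I say otherwise.

Left-hand side: an ylide. S1 has the formal positive charge and is bonded to a methyl group, to C7 and to C8. C8 starts the allyl chain C8-C2-C4, with the double bond at C4-C2. C7 has the formal negative charge, one hydrogen and the varied group.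

Right-hand side: a sulfide. The formal charges on S1 and C7 are gone. S1 now has two carbon neighbours, its methyl group and C7. C7 has four bonds, to S1, hydrogen, the varied group and C4, and the allyl chain now ends in C8 as a terminal methylene.

Bond changes, noted once: C4-C7 forms and C8-S1 breaks. C2-C8 rises to a double bond, and C4-C2 drops to a single bond.

Where the varied group sits, on both sides: directly on C7, an atom whose bonds change. The dimethylcarbamoyl member attaches through its carbonyl carbon. The 4-nitrophenyl member attaches through a ring carbon, with the nitro group further off, on the opposite ring position.

Structures are not part of the comparison: reactants and products are those of B3LYP-D3(BJ)/def2-SVP, and so are the harmonic frequencies; lower means further towards the negative; at 1.0 kcal/mol or less apart, two reaction energies are too close to call; a reaction energy is, for both members, the difference between the reactant and the product, each at its lowest located minimum, left-hand side subtracted from right-hand side; the reaction energies compared come from the single level B3LYP-D3(BJ)/def2-SVP, for the gas phase; zero-point correction means adding, for each molecule, the energy that its harmonic vibrations keep at absolute zero.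

In electronic energy the dimethylcarbamoyl member shows a reaction energy of -39.0 kcal/mol, the 4-nitrophenyl member one of -43.8 kcal/mol; the two differ by 4.8 kcal/mol, with the 4-nitrophenyl member the lower.

The reaction energies in the zero-point-corrected energy are -37.6 kcal/mol (the dimethylcarbamoyl member) and -42.2 kcal/mol (the 4-nitrophenyl member), so that the 4-nitrophenyl member lies 4.6 kcal/mol lower.

The 4-nitrophenyl member's reaction energy less the dimethylcarbamoyl member's equals the energy of an exchange on paper, in which the 4-nitrophenyl member's reaction runs forwards and the dimethylcarbamoyl member's backwards.

The shifts from electronic energy to the zero-point-corrected energy are +1.4 kcal/mol (the dimethylcarbamoyl member) and +1.6 kcal/mol (the 4-nitrophenyl member); that takes the difference from -4.8 kcal/mol to -4.6 kcal/mol: a change of 0.2 kcal/mol.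

For this class the count runs over 32 pairs, which draw on 41 reactions: this change of the kind of energy shifts a reaction energy by 1.4 kcal/mol and the difference within a pair by 0.1 kcal/mol, median sizes; in eight pairs out of ten the difference changes by at most 0.3 kcal/mol; ranking is possible in electronic energy for 12 pairs: in the zero-point-corrected energy the ranking comes out the same in 12, opposite in none, too close to call in none; this pair was itself counted for the class.

Looking ahead to the next pair of this class, estimate the difference in the zero-point-corrected energy by the one in electronic energy; eight times out of ten the two lie within 0.3 kcal/mol; the ranking is kept in 12 of 12 ranked pairs; for a single reaction energy the median shift is 1.4 kcal/mol: at least twice a difference's 0.1 kcal/mol; agreement between the two settings is counted; the accuracy of the harmonic treatment is a separate matter.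

In this pair the difference changes by 0.2 kcal/mol, within the rule's 0.3 kcal/mol; the 4-nitrophenyl member stays the lower member, in electronic energy and in the zero-point-corrected energy.

How often such an estimate holds was counted on some computed cases of the class; for further cases it may hold less often.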